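Bromo member: `N#CC/[CH:6]=[S+:8]/[O-:2].C[C:7]#[C:3]Br>>C[C:7]1=[C:3](Br)[C@H:6](CC#N)[S:8][O:2]1`

3-furyl member: `N#CC/[CH:6]=[S+:8]/[O-:2].C[C:7]#[C:3]c1ccoc1>>C[C:7]1=[C:3](c2ccoc2)[C@@H:6](CC#N)[S:8][O:2]1`

The pair shown is made of two reactions of a single class: from left to right as drawn, a 1,3-dipolar cycloaddition of a sulfine (a thiocarbonyl oxide) to an alkyne each time.

One thing separates the two structures: C3 carries a bromine atom in the bromo member and a 3-furyl group in the 3-furyl member. Left-hand side of each: two molecules. One is the same sulfine in both, with a cyanomethyl group on C6, a double bond from C6 to S8, and O2 on S8; S8 is formally plus and O2 formally minus. The other is an alkyne with a triple bond from C7 to C3, a methyl group on C7 and the varied group on C3. Right-hand side of each: one molecule, built on a five-membered ring of C3, C6, S8, O2 and C7. New on the right, for both members: the bonds C6-C3 and O2-C7. C6-S8 drops to a single bond, and C3-C7, triple on the left, is a double bond on the right. The formal charges on S8 and O2 are gone. The varied group sits directly on C3, an atom whose bonds change, on both sides: at one end of the alkyne on the left, and on the ring carbon bonded to C6 and C7 on the right.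

What is compared throughout is the reaction energy at B3LYP-D3(BJ)/def2-SVP in the gas phase; neither kind of energy has structures of its own: structures and harmonic frequencies are those of B3LYP-D3(BJ)/def2-SVP; both reaction energies are defined alike: the difference between the separate, relaxed molecules of the two sides, with the left-hand side subtracted; two reaction energies within 1.0 kcal/mol of each other are too close to call; otherwise the more negative one is named as the lower; the conditions behind a free energy are an ideal gas at 1 atm for each molecule, and 298.15 K; where two molecules become one, the free motion of two is traded for vibration in one, and the entropy so lost puts the reaction energy in free energy above the electronic one.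

In electronic energy, -73.7 kcal/mol is computed as the reaction energy of the bromo member, -67.0 kcal/mol as that of the 3-furyl member, so that the bromo member lies 6.7 kcal/mol lower.

The reaction energies in free energy are -57.2 kcal/mol (the bromo member) and -48.0 kcal/mol (the 3-furyl member), so that the bromo member lies 9.2 kcal/mol lower.

The difference, the 3-furyl member's reaction energy less the bromo member's, is what a formal exchange would cost or give: the 3-furyl member's reaction forwards together with the bromo member's backwards.

The bromo member's reaction energy shifts by +16.5 kcal/mol between electronic energy and free energy; the 3-furyl member's shifts by +19.0 kcal/mol: the difference goes from +6.7 kcal/mol to +9.2 kcal/mol, a change of 2.5 kcal/mol.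

In this class, where 566 pairs of 461 reactions are counted, 0.6 kcal/mol is the median size of a difference's change, 17.2 kcal/mol that of a reaction energy's shift; in eight pairs out of ten the change is 1.0 kcal/mol or less; for the 435 pairs that can be ranked in electronic energy, the ranking in free energy is the same in 403, reversed in none and too close to call in 32; this pair was itself counted.

If the pair is a new one of this class, the difference in free energy can be put equal to the one in electronic energy, a rule that is off by 1.0 kcal/mol or less eight times out of ten; of the 435 ranked pairs the ranking survives in 403; single reaction energies are shifted at least twice as much, 17.2 kcal/mol against 0.6 kcal/mol in the median; the accuracy of the harmonic treatment is not what these counts test.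

This pair: a change of 2.5 kcal/mol in the difference, outside the 1.0 kcal/mol that covers eight pairs in ten; the bromo member stays the lower member, in electronic energy and in free energy.

How often such an estimate holds was counted on some computed cases of the class; for further cases it may hold less often.

Oxidised sulfur needs a larger basis than def2-SVP. With the geometries unchanged, a better level, ωB97M-V/def2-TZVP, gives electronic reaction energies of -62.0 kcal/mol for the bromo member and -55.7 kcal/mol for the 3-furyl member.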